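`O=C(C(F)(F)F)/[C:6]([CH3:1])=[CH:2]/[CH:9]=[O:3]`

Start with what hangs on the chain. C6 carries the methyl carbon C1 and a trifluoroacetyl group, C6 is double-bonded to C2, and C2 is joined to the aldehyde carbon C9, whose oxygen is O3. The reaction as drawn is `O=C(C(F)(F)F)/[C:6]([CH3:1])=[CH:2]/[CH:9]=[O:3]>>O=C(C(F)(F)F)[C:6](=[CH2:1])/[CH:2]=[CH:9]\[OH:3]`. On the right, the former H1 sits on O3, so the C1-H1 bond breaks and the O3-H1 bond forms. C1-C6 rises to a double bond and C6-C2 drops to a single bond. C2-C9 rises to a double bond and C9-O3 drops to a single bond.

The step drawn here, read from left to right, is a [1,5] sigmatropic shift of hydrogen from a methyl group, cis to the carbonyl group, to the oxygen of an enone or enal, giving a dienol.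

The forecaster assumed that the shift would have to run with no catalyst or second molecule to help. It reasoned that an oxygen end should ease the climb somewhat against an all-carbon chain, since the O3-H1 bond would be strong. The C1-H1 bond, which is in fact allylic, was mistaken for an unactivated one, and the trifluoroacetyl group was thought to give no help to a hydrogen moving toward oxygen. For the end of the step, the forecaster reasoned that turning an aldehyde into an enol would cost energy. It thought part of that cost would come back through the new C1-C6 double bond, which would extend the conjugation. The enol oxygen was thought to donate into this chain, and the trifluoromethyl group was expected to steady the dienol somewhat. The product should then end above the reactant.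

For the figures that come next, unless the sentence names something else, read every energy as electronic energy at ωB97M-V/def2-TZVP on geometries from B3LYP-D3(BJ)/def2-SVP in the gas phase and every barrier as measured from the reactant at its lowest located minimum. The transfer of H1 costs a barrier of 31.3 kcal/mol above the reactant at its lowest located minimum, in electronic energy at ωB97M-V/def2-TZVP//B3LYP-D3(BJ)/def2-SVP in the gas phase. The blind forecast of 33.0 kcal/mol for the barrier in electronic energy above the reactant at its lowest located minimum at ωB97M-V/def2-TZVP//B3LYP-D3(BJ)/def2-SVP in the gas phase proved 1.7 kcal/mol too high, which counts as a hit.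

Now the other kinds of energy for the same saddle point. With zero-point energy counted, the calculation has a barrier of 28.8 kcal/mol above the reactant at its lowest located minimum, in electronic energy with zero-point energy at ωB97M-V/def2-TZVP//B3LYP-D3(BJ)/def2-SVP in the gas phase. Enthalpy comes next, with a barrier of 28.0 kcal/mol above the reactant at its lowest located minimum, in enthalpy at ωB97M-V/def2-TZVP//B3LYP-D3(BJ)/def2-SVP in the gas phase. The harmonic free energy stands at a barrier of 30.0 kcal/mol above the reactant at its lowest located minimum, in free energy (harmonic, 1 atm) at ωB97M-V/def2-TZVP//B3LYP-D3(BJ)/def2-SVP in the gas phase. On the molar standard state the figure is a barrier of 30.0 kcal/mol above the reactant at its lowest located minimum, in free energy (harmonic, 1 M) at ωB97M-V/def2-TZVP//B3LYP-D3(BJ)/def2-SVP in the gas phase.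

The treatment of low modes after Grimme places each vibration's entropy between that of a harmonic oscillator and that of a free rotor, the softer the vibration the closer to the rotor, while zero-point energy and enthalpy stay harmonic. That treatment yields a barrier of 29.8 kcal/mol above the reactant at its lowest located minimum, in free energy (low modes after Grimme, 1 atm) at ωB97M-V/def2-TZVP//B3LYP-D3(BJ)/def2-SVP in the gas phase. Its molar counterpart is a barrier of 29.8 kcal/mol above the reactant at its lowest located minimum, in free energy (low modes after Grimme, 1 M) at ωB97M-V/def2-TZVP//B3LYP-D3(BJ)/def2-SVP in the gas phase.

Next, the same geometries at other levels. The barrier in electronic energy above the reactant at its lowest located minimum in the gas phase, always with the saddle point and the minima on both sides as optimised at B3LYP-D3(BJ)/def2-SVP, comes to 28.2 kcal/mol at B3LYP-D3(BJ)/def2-SVP, 32.1 kcal/mol at B3LYP/6-31G(d), 31.2 kcal/mol at ωB97X-D/def2-TZVP and 31.3 kcal/mol at ωB97M-V/def2-TZVP. From B3LYP-D3(BJ)/def2-SVP to B3LYP/6-31G(d)//B3LYP-D3(BJ)/def2-SVP the barrier, counted from the reactant at its lowest located minimum, rises by 3.9 kcal/mol; both barriers are in electronic energy in the gas phase. From B3LYP-D3(BJ)/def2-SVP to ωB97X-D/def2-TZVP//B3LYP-D3(BJ)/def2-SVP the barrier, counted from the reactant at its lowest located minimum, rises by 3.0 kcal/mol; both barriers are in electronic energy in the gas phase.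

Continuum solvent comes last. Going from the gas phase to a conductor-like polarizable continuum model of acetonitrile at B3LYP-D3(BJ)/def2-SVP, in electronic energy, moves the barrier, counted from the reactant at its lowest located minimum, by 0.8 kcal/mol: the two values count as about the same. Going from the gas phase to the SMD (solvation model based on density) continuum model of acetonitrile at B3LYP-D3(BJ)/def2-SVP, in electronic energy, moves the barrier, counted from the reactant at its lowest located minimum, by 0.8 kcal/mol: the two values count as about the same. Going from the gas phase to a conductor-like polarizable continuum model of toluene at B3LYP-D3(BJ)/def2-SVP, in electronic energy, moves the barrier, counted from the reactant at its lowest located minimum, by 0.4 kcal/mol: the two values count as about the same. Going from the gas phase to the SMD (solvation model based on density) continuum model of toluene at B3LYP-D3(BJ)/def2-SVP, in electronic energy, moves the barrier, counted from the reactant at its lowest located minimum, by 0.5 kcal/mol: the two values count as about the same.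

That leaves the dienol at the far end. The geometry level gives a 9.4 kcal/mol reaction energy between the minima at the two ends of the path, in electronic energy at B3LYP-D3(BJ)/def2-SVP in the gas phase. The step has an 8.2 kcal/mol reaction energy between the minima at the two ends of the path, in electronic energy at ωB97M-V/def2-TZVP//B3LYP-D3(BJ)/def2-SVP in the gas phase. It also carries a 4.6 kcal/mol reaction energy between the reactant and the product, each at its lowest located minimum, in electronic energy at ωB97M-V/def2-TZVP//B3LYP-D3(BJ)/def2-SVP in the gas phase. The blind forecast of 8.0 kcal/mol for the reaction energy in electronic energy between the reactant and the product, each at its lowest located minimum at ωB97M-V/def2-TZVP//B3LYP-D3(BJ)/def2-SVP in the gas phase proved 3.4 kcal/mol too high.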